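On the board: `O[c+:2]1[n-:5][cH:4][n:9][nH:10]1>>O[C:2]([N:5]=[C:4]=[NH:9])=[NH:10]` is the first reaction and `C=[C:7]1O[CH:12]=[C:8](C)[N:13]1N>>C=[C:7]1O[CH:12]1/[C:8](C)=[N:13]/N` is the second reaction. Between the ring opening that carries a hydrogen from carbon to nitrogen and the ring contraction that builds a small ring around oxygen, which has the higher barrier in electronic energy, and does it keep that place when we go on to the free energy?

We start with the first drawing and walk around its ring. The reactant is a five-membered ring of two carbons and three nitrogens: C2, N5, C4, N9 and N10, in that order, with N10 closing back onto C2. C2 carries a hydroxy group and, as drawn, a formal positive charge. N5, its neighbour, carries a formal negative charge, so the molecule is neutral overall with two opposite charges side by side in the ring. C4 is the ring carbon that bears a hydrogen, H4. N9 bears no hydrogen and is bonded directly to N10, which bears one. Let us count the hydrogens on the drawing: one on the oxygen, one on N10, and H4 on C4, three in all.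

Now we read the right side of the arrow. The ring is gone, and in its place stands an open chain running from N10 through C2, N5 and C4 to N9. C2 still holds the hydroxy group. Two bonds break on the way there: N9-N10, the link between the two neighbouring ring nitrogens, and C4-H4. One bond forms, N9-H4, so H4 moves from C4 to N9, the very nitrogen that parts from N10. The other ring bonds stay in place and change their order. N5-C4 rises to a double bond, and C4-N9 rises to a double bond, which leaves C4 bearing two double bonds and no hydrogen. C2-N5 drops to a single bond, and C2-N10 rises to a double bond. What is there at the end that was absent at the start? A carbon flanked by two doubly bonded nitrogens, a hydrogen on N9, a double bond from C2 to N10, and a drawing with no formal charges.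

We turn to the second drawing. Its reactant is again a five-membered ring, now of three carbons, one oxygen and one nitrogen: C7, the oxygen, C12, C8 and N13, with N13 closing back onto C7. C7 carries a methylene group outside the ring, and C12 and C8 share a double bond inside it. C12 has one hydrogen, C8 has a methyl group, and N13 has an amino group. Nothing here has a formal charge. The hydrogens count up to eight: two on the methylene end, one on C12, three on the methyl group and two on the amino group.

On the right of the arrow we find a three-membered ring made of C7, the oxygen and C12, with the methylene group still on C7. From C12 hangs a side chain: C8, with its methyl group, joined to N13, which keeps its amino group. One bond forms, C7-C12, and it closes the three-membered ring. One bond breaks, N13-C7, and it takes N13 out of the ring. N13-C8 rises to a double bond, and C8-C12 drops to a single bond, so the ring double bond of the reactant now stands between C8 and N13. At the transition state the reacting atoms form a ring of four atoms, made of C7, C12, C8 and N13.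

Side by side, the two drawings have some things in common. Each reactant is a five-membered ring, and in each a bond from a ring nitrogen breaks. They also part in plain ways. The first product has no ring left, while the second product has a three-membered one. The first reactant bears formal charges and a hydroxy group, the second reactant a methylene, a methyl and an amino group and no charges. The first reaction has two bonds that break and one that forms, the second reaction one of each.

Looking at the pair, we note that in the first reaction a hydrogen is among the atoms whose bonds form or break, in the second reaction none is; both start from one molecule and end as one; the two are paired because their electronic barriers lie within 5.0 kcal/mol, their heavy atoms within three, they share no molecule and are not of one class. Every labelled atom of both drawings now has its place on the board.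

All barriers here stand at ωB97M-V/def2-TZVP on geometries from B3LYP-D3(BJ)/def2-SVP in the gas phase; each barrier is counted from the minimum at the reactant end of the path. A frequency calculation at B3LYP-D3(BJ)/def2-SVP gives the zero-point and thermal terms; the temperature is 298.15 K. For the first reaction, in kcal/mol: 79.2 in electronic energy, 73.9 with zero-point energy, 74.4 as an enthalpy, 73.4 as a free energy (harmonic, 1 atm), 73.4 as a free energy (low modes after Grimme, 1 M). The second reaction's barrier in kcal/mol: electronic energy 78.1; with zero-point energy 75.4; enthalpy 75.4; free energy (harmonic, 1 atm) 75.4; free energy (low modes after Grimme, 1 M) 75.3. Moving the standard state from 1 atm to 1 M leaves both free-energy barriers as they are: in each reaction one species goes in and one saddle point comes out. The low modes' treatment after Grimme moves the first reaction's barrier by 0.0 and the second's by -0.1 kcal/mol in the last step, apart from the standard state.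

The first reaction's barrier is the higher by 1.1 kcal/mol in electronic energy and the lower by 1.9 kcal/mol in free energy (low modes after Grimme, 1 M): the two have changed places. Zero-point energy gives -2.6, the step to enthalpy +0.5, the step to free energy -1.0 and the last step +0.1 kcal/mol to the first reaction's barrier less the second's: in sum -3.0 kcal/mol, from +1.1 kcal/mol in electronic energy to -1.9 kcal/mol in free energy (low modes after Grimme, 1 M); a plus raises the first reaction's barrier against the second's. Of the four steps zero-point energy moves the gap most; among pairs of this kind (a hydrogen at the changing bonds in one reaction alone; both from one molecule to one) drawn as this one is, computed alike, in which one step leads at all, it is that step in 74 of every 100. With zero-point energy the first reaction's barrier changes by -5.3 and the second reaction's by -2.7 kcal/mol: the lower step, by 2.6 kcal/mol, is the first reaction's.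

In the drawing of the ring opening, C4-H4 is the bond from the ring carbon between N5 and N9 to its hydrogen. Above 2,500 cm-1 the first reaction has three modes in the reactant and two at the saddle point, the second eight and eight; in both the first count equals the number of bonds to hydrogen atoms; C4-H4, the one bond to hydrogen that breaks in the first reaction, stands beside one such mode that is missing at its saddle point; the second reaction has no bond to hydrogen that breaks and keeps every such mode. Back on the two drawings, we sort the stretches of the bonds to hydrogen from everything else: the modes above 2,500 cm-1 move the first reaction's barrier by -4.8 and the second's by -0.1 kcal/mol: the first reaction's part is the lower by 4.7 kcal/mol; all other modes together move the first's by -0.5 and the second's by -2.6 kcal/mol. For our pair, H4 travels from C4 to N9 in the first drawing: the zero-point step is the lower where a hydrogen is among the atoms whose bonds form or break, as in 79 of 100 pairs of this kind; here every pair of the kind is counted, whichever step leads, and only the two zero-point steps are compared. The modes above 2,500 cm-1 are the stretches of the bonds to hydrogen; in the first reaction the hydrogen whose bond breaks has no such stretch at the saddle point, and that stretch's zero-point energy comes off the barrier; of the 4.7 kcal/mol that the modes above 2,500 cm-1 put between the two zero-point steps, all other modes together take back 2.1 kcal/mol.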